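What has to be known first is what sits at the reacting atoms. The step is `C1COC([C:2]2=[CH:6][C@H:5]3O[C@@H:7]2[CH:9]=[CH:8]3)O1>>[CH:8]#[CH:9].C1COC([c:2]2[cH:7]o[cH:5][cH:6]2)O1`. A five-membered cyclic acetal hangs on C2, and C2 is double-bonded to C6. C2 is also bonded to C7, and C6 is bonded to C5. C5 and C7 are the two bridgehead carbons, linked through the ring oxygen. C8 and C9 carry only hydrogen, and they form the second, two-carbon bridge between C5 and C7.

Which bonds have to change? C5-C8 and C7-C9 break, C8-C9 rises from a double to a triple bond, and C8 and C9 leave as the alkyne. C7-C2 and C6-C5 gain double-bond character, and C2-C6 drops to a single bond, so the ring left behind is a furan that still carries the acetal on C2.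

The step drawn here, read from left to right, is a retro-Diels-Alder loss of an alkyne from a 7-oxanorbornadiene to a furan.

What would one expect from the structures alone? The forecaster reasoned that the acetal should have only a small effect on the barrier. The forecaster reasoned that the bridged bicycle should open readily, with a furan to gain. It expected the bare alkyne to offer no activating help. The forecaster judged furan to be only weakly stabilised, and it thought a triple bond a poor return for two sigma bonds. It expected the fragmentation to be uphill in electronic energy.

How high is the saddle point, and counted from where? Energies are given in electronic energy at ωB97M-V/def2-TZVP//B3LYP-D3(BJ)/def2-SVP in the gas phase, unless something else is named, and a barrier is counted from the reactant at its lowest located minimum. On that count the calculation finds a 41.9 kcal/mol barrier in electronic energy above the reactant at its lowest located minimum at ωB97M-V/def2-TZVP//B3LYP-D3(BJ)/def2-SVP in the gas phase. On the height of the climb, the blind forecast of 31.0 kcal/mol for the barrier in electronic energy above the reactant at its lowest located minimum at ωB97M-V/def2-TZVP//B3LYP-D3(BJ)/def2-SVP in the gas phase lies 10.9 kcal/mol under the calculated value.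

Does that figure depend on the level chosen? The barrier in electronic energy above the reactant at its lowest located minimum in the gas phase, always with the saddle point and the minima on both sides as optimised at B3LYP-D3(BJ)/def2-SVP, comes to 36.6 kcal/mol at B3LYP-D3(BJ)/def2-SVP, 40.8 kcal/mol at M06-2X/6-31G(d), 42.2 kcal/mol at PBE0-D3(BJ)/def2-SVP and 41.9 kcal/mol at ωB97M-V/def2-TZVP. What does each move away from the geometry's own level amount to? Set against B3LYP-D3(BJ)/def2-SVP, M06-2X/6-31G(d)//B3LYP-D3(BJ)/def2-SVP raises the barrier, counted from the reactant at its lowest located minimum, by 4.2 kcal/mol, both in electronic energy in the gas phase. Next, set against B3LYP-D3(BJ)/def2-SVP, PBE0-D3(BJ)/def2-SVP//B3LYP-D3(BJ)/def2-SVP raises the barrier, counted from the reactant at its lowest located minimum, by 5.6 kcal/mol, both in electronic energy in the gas phase.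

Where does the step lead, and what does that answer depend on? The path ends with a reaction energy in electronic energy between the minima at the two ends of the path at ωB97M-V/def2-TZVP//B3LYP-D3(BJ)/def2-SVP in the gas phase that comes to 12.3 kcal/mol. The geometry's own level gives a reaction energy in electronic energy between the minima at the two ends of the path at B3LYP-D3(BJ)/def2-SVP in the gas phase that comes to 8.8 kcal/mol. The two products apart show a reaction energy in electronic energy between the separate, relaxed molecules of the two sides at ωB97M-V/def2-TZVP//B3LYP-D3(BJ)/def2-SVP in the gas phase that comes to 16.0 kcal/mol. The blind forecast of 4.0 kcal/mol for the reaction energy in electronic energy between the separate, relaxed molecules of the two sides at ωB97M-V/def2-TZVP//B3LYP-D3(BJ)/def2-SVP in the gas phase lies 12.0 kcal/mol under the calculated value.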